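`COC(=O)c1ccc([C:9]([C:2](C)=[CH2:6])=[N+:3]=[N-:5])cc1`

Student: Which bonds change when this diazo compound closes into a ring, and how high is the barrier?

Tutor: Let us start from the drawing, with the groups around the reacting atoms. C9 carries three things: the diazo unit, joined through N3, with N5 at its outer end; a benzene ring, which has a methyl ester group at the para position; and C2. C2 in turn carries a methyl group and is double-bonded to C6, a methylene end. Here is the reaction as drawn, with those labels on the atoms: `COC(=O)c1ccc([C:9]([C:2](C)=[CH2:6])=[N+:3]=[N-:5])cc1>>COC(=O)c1ccc([C:9]2=[C:2](C)[CH2:6][N:5]=[N:3]2)cc1`

As drawn, from left to right, this step is a 1,5-electrocyclisation of a vinyldiazo compound to a 3H-pyrazole.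

Now read the two sides against each other. On the left, C6 and N5 are the two unbonded ends of an open chain, and the formal charges stand on the diazo unit, plus on N3 and minus on N5. On the right, both nitrogen atoms are neutral and C6-N5 forms. The right-hand structure holds a five-membered ring. Going round it, we meet C9, C2, C6, N5 and N3. The carbon double bond has moved as well: C6-C2 drops to a single bond, and C2-C9 rises to a double bond, while C9-N3 drops to a single bond.

So much the drawing gives. For the path itself, we need the conventions of the calculation. Unless something else is named, an energy here is an electronic energy at B3LYP-D3(BJ)/def2-SVP in the gas phase, and a barrier is counted from the minimum at the reactant end of the path. Bond orders are Wiberg bond orders in the IAO basis. The path has a single stage.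

The atoms to watch are C6 and N5. 4% into the stretch of the path in which the bonds change, the electronic energy at B3LYP-D3(BJ)/def2-SVP in the gas phase stands at 11.4 kcal/mol above the minimum at the reactant end of the path; C6-N5 is 2.64 Å long (bond order 0.09).

Where does the transition state lie? The transition state lies at 45% of the stretch of the path in which the bonds change.

Stay with the same two atoms there: 45% into the stretch of the path in which the bonds change, the electronic energy at B3LYP-D3(BJ)/def2-SVP in the gas phase stands at 22.9 kcal/mol above the minimum at the reactant end of the path; C6-N5 is 2.20 Å long (bond order 0.42).

The point at 45% of that stretch is not the path's end: its energy stands 34.2 kcal/mol above the minimum at the product end of the path. For the whole step, the calculation gives a -11.3 kcal/mol reaction energy in electronic energy between the minima at the two ends of the path at B3LYP-D3(BJ)/def2-SVP in the gas phase.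

How high, then, is the barrier you asked about? In the calculation the climb comes out as a barrier of 22.9 kcal/mol in electronic energy above the minimum at the reactant end of the path at B3LYP-D3(BJ)/def2-SVP in the gas phase, with a barrier of 24.1 kcal/mol in electronic energy above the minimum at the reactant end of the path at ωB97M-V/def2-TZVP//B3LYP-D3(BJ)/def2-SVP in the gas phase beside it.

How far has the bond change come at the transition state? Judged by how far the bond change has come at the transition state, 38% (under 40% early, over 60% late), the transition state is early; the per cent of the stretch says where it lies on the way, which is another measure.

And where on the path is C6-N5 half changed? C6-N5 is half changed at 52% of the stretch of the path in which the bonds change.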